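Faced with `C[c:8]1[cH:2][cH:9]c(=O)o[cH:3]1.Br[C:5]#[CH:7]>>C[C:8]1=[CH:2][C@H:9]2C(=O)O[C@@H:3]1[C:5](Br)=[CH:7]2`, the forecaster thought of the ring as a cyclic diene with C3 and C9 as its termini, and it thought of the alkyne as the two-carbon partner. The step drawn here, read from left to right, is a Diels-Alder reaction of a 2-pyrone with an alkyne. Partner A is `C[c:8]1[cH:2][cH:9]c(=O)o[cH:3]1`, which bears C2, C3, C8 and C9, and partner B is `[CH:7]#[C:5]Br`, which bears C5 and C7.

Read from the drawing, C3 is bonded to the ring oxygen, C9 stands next to the carbonyl carbon, and C5 carries the bromine. Two bonds form, C9-C7 and C3-C5, and they close a bridged bicyclic lactone.

The forecaster reasoned that the ring would have to give up part of its delocalization, and it expected that loss to raise the barrier. It judged alkynes to be reluctant partners and the bromine on C5 to be only a mild activator. The forecaster also expected the lost translational and rotational freedom of two separate molecules to add to the free-energy barrier. From these costs it arrived at a figure for the barrier, the forecaster reasoned, by weighing them together.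

For the geometry, the forecaster mistook C3 for the electron-rich end of the diene and C9 for the poorer end, when in this pyrone C9 is the richer end and C3 the poorer. It reasoned that C7 would be the more electrophilic alkyne carbon and also the more accessible one. From its mistaken view of the diene, it thought that electronic matching would pair C3 with C7, so it judged the partners to be mismatched at C3-C5. The forecaster expected the contact at C7 to be the favoured one. C9-C7 should therefore be the shorter distance at the transition state, and C3-C5 should be the longer one, where the bromine would have to be accommodated. The forecaster judged that both distances would stand short of a van der Waals contact yet far from final bond lengths, and it concluded that the transition state would be central.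

Now to the calculation. In what follows, unless something else is named, an energy here is a free energy (harmonic, 1 M) at PBE0-D3(BJ)/def2-TZVP on geometries from B3LYP-D3(BJ)/def2-SVP in the gas phase, and a barrier is counted from the separated molecules. The climb from the two molecules comes out as a 27.2 kcal/mol barrier in free energy (harmonic, 1 M) above the separated molecules at PBE0-D3(BJ)/def2-TZVP//B3LYP-D3(BJ)/def2-SVP in the gas phase. The blind forecast of 30.0 kcal/mol for the barrier in free energy (harmonic, 1 M) above the separated molecules at PBE0-D3(BJ)/def2-TZVP//B3LYP-D3(BJ)/def2-SVP in the gas phase was 2.8 kcal/mol too high. The step as a whole has a reaction energy in free energy (harmonic, 1 M) between the separate, relaxed molecules of the two sides at PBE0-D3(BJ)/def2-TZVP//B3LYP-D3(BJ)/def2-SVP in the gas phase that comes to -35.5 kcal/mol.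

The saddle point itself has a single imaginary frequency of 487i cm-1. Its geometry has a C9-C7 distance of 2.35 Å at the transition state. The forecast of 2.15 Å for C9-C7 was 0.20 Å too short. At the carbon bearing the bromine, the optimised structure has a C3-C5 distance of 2.20 Å. The forecast of 2.35 Å for C3-C5 was 0.15 Å too long, which counts as a hit. But the guess that C9-C7 would be the shorter distance at the transition state does not hold: C3-C5 is the shorter one. The new bonds finish with a C9-C7 distance of 1.53 Å at the product end of the path and a C3-C5 distance of 1.52 Å.

How far have the bonds come at the saddle point? Here charges are IAO charges and bond orders are Wiberg bond orders in the IAO basis, at B3LYP-D3(BJ)/def2-SVP. The two new contacts appear as C9-C7 with a bond order of 0.28 at the transition state and C3-C5 with a bond order of 0.33. The ring of partner A has C2-C8 with a bond order of 1.40, C9-C2 with a bond order of 1.43 and C8-C3 with a bond order of 1.35, and partner B has C7-C5 with a bond order of 2.47. Between the two molecules, partner A has given up 0.08 e of charge at the transition state, and partner B has taken up 0.08 e of charge at the transition state. In the same structure, C9-C7 has made 28% of its change in bond order at the transition state, and C3-C5 has made 33% of its change in bond order. The pair shows a synchronicity of 0.92 at the transition state. On average the two forming bonds stand at 31% of their change in bond order at the transition state. The blind forecast that the transition state would be central does not hold: the saddle point is early.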